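`C[C:9]1([C-:6]=[NH2+:5])C(=O)C=[CH:2]1`

In the four-membered ring of the reactant, C9 bears a methyl group and the exocyclic carbon C6, and it stands between the ring carbonyl carbon and the alkene carbon C2. The reaction as drawn is `C[C:9]1([C-:6]=[NH2+:5])C(=O)C=[CH:2]1>>C[C:9]1=[C:6]([NH2:5])[CH:2]=CC1=O`.

A carbon-carbon bond forms, a carbon-carbon bond breaks, a carbon-carbon single bond becomes a double bond and a carbon-nitrogen double bond becomes a single bond: this step and the other members of its class, steps that start from one molecule, taken from a public data set and computed anew, share this pattern of bonds. The sorting looks at the changing bonds and at which of them share an atom, at nothing beyond in the molecule; the members hold up to 10 non-hydrogen atoms.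

The reactant is a cyclobutenone, and C9 is its quaternary carbon. C6 is bonded to C9 and N5 and bears no hydrogen. It carries a formal negative charge, and N5, which bears two hydrogens, carries a formal positive charge across the carbon-nitrogen double bond. C2 bears one hydrogen. C6-C2 forms and C9-C2 breaks, which moves C2 from C9 to C6. C6-N5 drops to a single bond and C6-C9 rises to a double bond. At the saddle point, three of the four labelled atoms form a ring, and the other lies outside it. The product is a neutral cyclopentadienone with a new five-membered ring, an amino group on C6 and the methyl group on C9.

Geometries from B3LYP-D3(BJ)/def2-SVP; on them electronic energies in the gas phase, barriers from the minimum at the reactant end of the path. 22.5 kcal/mol at M06-2X/def2-TZVP, 25.0 kcal/mol at ωB97M-V/def2-TZVP: this step's barrier moves by +2.5 kcal/mol between the two. The class's own record, 137 steps computed alike: a median move of +2.1 kcal/mol, eight of ten from +1.2 kcal/mol to +2.8 kcal/mol: this step lies inside that span. The barrier at ωB97M-V/def2-TZVP of a next step computed alike is estimated by its barrier at M06-2X/def2-TZVP with the class's median added, give or take 0.9 kcal/mol: of the steps counted, eight of ten or more bear that out. This step's own barriers, 22.5 kcal/mol at M06-2X/def2-TZVP and 25.0 kcal/mol at ωB97M-V/def2-TZVP, differ by 2.5 kcal/mol; with the median added the sum reads 24.6 kcal/mol and misses by 0.4 kcal/mol: within the allowance. This step belongs to the 137 steps counted.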